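Here is the problem for the whiteboard: `C[C:3](N)([CH3:6])[C@@H:8](C)[NH:1]O>>C[C@@:3](N)([NH:1]O)[CH:8](C)[CH3:6]`. How high is the barrier of this step, and where along the path does its transition state lie? For the convention, barriers are counted from the minimum at the reactant end of the path; unless something else is named they are given in electronic energy, in the gas phase, at B3LYP-D3(BJ)/def2-SVP.

We start from the drawing. C3 carries an amino group and two methyl groups, one of them C6, and it is joined to C8, which carries the hydroxylamino nitrogen N1. In the product the two groups have changed places. C3-C6 breaks and C8-N1 breaks, while C8-C6 forms and C3-N1 forms. The reacting atoms form a ring of four atoms at the transition state.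

Does all of this happen in one go? In the calculation, the path has a single stage.

How far apart are the four atoms at the saddle point? The optimised structure has C8-C6 at 2.16 Å and C3-N1 at 2.43 Å and C3-C6 at 2.30 Å and C8-N1 at 2.30 Å at the transition state.

How far has each bond come there? A word on definitions: bond orders are Wiberg bond orders in the IAO basis and charges are IAO charges. For the two that break, C3-C6 stands at 78% of its change in bond order at the transition state, and C8-N1 stands at 73% of its change in bond order. For the two that form, C8-C6 stands at 36% of its change in bond order, and C3-N1 stands at 4% of its change in bond order.

Where does that place the saddle point as a whole? We find that on average the four forming and breaking bonds stand at 48% of their change in bond order, and the transition state is central.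

What does it cost to get there? The computed climb is a 99.2 kcal/mol barrier in electronic energy above the minimum at the reactant end of the path at B3LYP-D3(BJ)/def2-SVP in the gas phase.

The answer: a barrier of 99.2 kcal/mol in electronic energy above the minimum at the reactant end of the path at B3LYP-D3(BJ)/def2-SVP in the gas phase; a central transition state. For steps much like this one the more reliable ωB97M-V/def2-TZVP puts the barrier about 9 kcal/mol higher than B3LYP-D3(BJ)/def2-SVP does, which would make it about 108 kcal/mol for this step.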